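Start with what surrounds the reacting atoms. In `c1ccc([CH:3]=[N+:7]=[N-:6])cc1` the carbon C3 bears a phenyl ring and one hydrogen, and it is joined to N7, which carries the formal positive charge. N7 is joined in turn to the terminal N6, which carries the formal negative charge. In `FC(F)(F)[C:4]#[CH:8]` the two carbons of the triple bond are unlike. C4 bears the trifluoromethyl group, and C8 bears only a hydrogen.

The product `FC(F)(F)[C:4]1=[CH:8][C@@H:3](c2ccccc2)[N:7]=[N:6]1` is a ring of five atoms as drawn. Reading its labels, C3-C8 forms and N6-C4 forms, so the phenyl-bearing carbon ends up next to the unsubstituted alkyne carbon, and the terminal nitrogen next to the carbon with the trifluoromethyl group. Inside the alkyne, C8-C4 drops to a double bond. Inside the diazo unit, C3-N7 drops to a single bond. C3 becomes a stereocentre with four different neighbours.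

That leaves several things open. Where along the path does the transition state lie? How high is it? Do the bond changes come in a single sweep, or is there a pause between them? And how long are the two new bonds at given points on the way to the ring?

Two conventions are needed to read what comes next. On the energies: unless something else is named, an energy here is an electronic energy at B3LYP-D3(BJ)/def2-SVP in the gas phase, and a barrier is counted from the complex of the two partners. On the bonds: the bond orders are of Wiberg's kind, in the IAO basis.

Where is the top of the path? According to the calculation, the transition state lies at 32% of the stretch of the path in which the bonds change, and the reacting atoms there form a ring of five atoms. Judged by how far the bond changes have come, the transition state is early.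

How high is that top? The climb comes out as a barrier in electronic energy above the complex of the two partners at B3LYP-D3(BJ)/def2-SVP in the gas phase that comes to 13.9 kcal/mol. A single-point energy on the same geometries gives a barrier in electronic energy above the complex of the two partners at ωB97M-V/def2-TZVP//B3LYP-D3(BJ)/def2-SVP in the gas phase that comes to 15.0 kcal/mol.

Is there any pause on the way? The computed path shows that along the path the bonds change in one stage.

Now look at the two contacts between the partners beyond the top, where the carbon-carbon and the nitrogen-carbon distances can be set side by side with their bond orders. In the computed path, at 49% of the stretch of the path in which the bonds change the electronic energy at B3LYP-D3(BJ)/def2-SVP in the gas phase is 8.7 kcal/mol above the complex of the two partners, with C3-C8 at 2.01 Å (bond order 0.58), N6-C4 at 2.15 Å (0.45).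

When does each new bond reach the middle of its own change? For the carbon-carbon contact, C3-C8 is half changed at 45% of the stretch of the path in which the bonds change. For the nitrogen-carbon contact, N6-C4 is half changed at 56% of that stretch.

What remains is the product end of the stretch. The things to look at there are the same two distances, now to be held against ordinary ring bonds, and the energy with respect to the starting complex. Close to the end, at 96% of the stretch of the path in which the bonds change the electronic energy at B3LYP-D3(BJ)/def2-SVP in the gas phase is 34.5 kcal/mol below the complex of the two partners, with C3-C8 at 1.55 Å (bond order 0.98), N6-C4 at 1.58 Å (0.96).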